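`COC(=O)[C:1]1=[C:4](c2ccccn2)[C@H:6]2O[C@@H:2]1[CH:9]=[CH:3]2`

Let us start at the board with what is drawn. C1 of our bicycle carries the ester group, and its neighbour C4 carries the pyridyl group; C1 and C4 share a double bond. Next to them stand the bridgeheads C2 and C6, each with one hydrogen, tied to each other through the bridging oxygen. The remaining bridge is a plain two-carbon alkene, C3 and C9, with only hydrogens on it.

We write the step out in full: `COC(=O)[C:1]1=[C:4](c2ccccn2)[C@H:6]2O[C@@H:2]1[CH:9]=[CH:3]2>>COC(=O)[c:1]1[c:4](-c2ccccn2)[cH:6]o[cH:2]1.[CH:3]#[CH:9]`.

As drawn, from left to right, this step is a retro-Diels-Alder loss of an alkyne from a 7-oxanorbornadiene to a furan.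

Reading the drawing, C2-C9 and C6-C3 break. C3 and C9 leave as the alkyne, and C1, C4, C6, C2 and the oxygen remain as the furan.

How high should this be, and where should it end? The forecaster reasoned that both bonds should break in one concerted motion. It expected the ester group and the pyridyl group to ease that motion a little and no more. The forecaster judged that the barrier should be an accessible one. For the energy of the step, the forecaster reasoned that forming the furan and relieving the tension of the bicycle should release energy. It expected the high energy of the small alkyne to temper that gain. The forecaster concluded that the step should run moderately downhill.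

Now we turn to the calculation. Energies are given in electronic energy at ωB97M-V/def2-TZVP//B3LYP-D3(BJ)/def2-SVP in the gas phase, unless something else is named, and a barrier is counted from the reactant at its lowest located minimum. For the saddle point we arrive at a barrier in electronic energy above the reactant at its lowest located minimum at ωB97M-V/def2-TZVP//B3LYP-D3(BJ)/def2-SVP in the gas phase that comes to 42.5 kcal/mol. The blind forecast of 31.0 kcal/mol for the barrier in electronic energy above the reactant at its lowest located minimum at ωB97M-V/def2-TZVP//B3LYP-D3(BJ)/def2-SVP in the gas phase came out 11.5 kcal/mol too low.

One molecule stands on the left. Which of its minima is our zero? The path has a minimum of its own at that end, a starting point in its own right. Taking that one, we have a barrier in electronic energy above the minimum at the reactant end of the path at ωB97M-V/def2-TZVP//B3LYP-D3(BJ)/def2-SVP in the gas phase that comes to 42.5 kcal/mol.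

Now we keep those geometries and change the method. With the saddle point and the minima on both sides kept as optimised at B3LYP-D3(BJ)/def2-SVP, the barrier in electronic energy above the reactant at its lowest located minimum in the gas phase comes to 38.5 kcal/mol at B3LYP-D3(BJ)/def2-SVP, 39.2 kcal/mol at M06-2X/6-311+G(d,p), 43.9 kcal/mol at PBE0-D3(BJ)/def2-SVP, 42.9 kcal/mol at PBE0-D3(BJ)/def2-TZVP and 42.5 kcal/mol at ωB97M-V/def2-TZVP. How does each shift look against the level of the geometries? We go through them one at a time. Set against B3LYP-D3(BJ)/def2-SVP, M06-2X/6-311+G(d,p)//B3LYP-D3(BJ)/def2-SVP moves the barrier, counted from the reactant at its lowest located minimum, by 0.8 kcal/mol, which counts as about the same, both in electronic energy in the gas phase. Next, set against B3LYP-D3(BJ)/def2-SVP, PBE0-D3(BJ)/def2-SVP//B3LYP-D3(BJ)/def2-SVP raises the barrier, counted from the reactant at its lowest located minimum, by 5.5 kcal/mol, both in electronic energy in the gas phase. Then, with the basis enlarged, set against B3LYP-D3(BJ)/def2-SVP, PBE0-D3(BJ)/def2-TZVP//B3LYP-D3(BJ)/def2-SVP raises the barrier, counted from the reactant at its lowest located minimum, by 4.4 kcal/mol, both in electronic energy in the gas phase.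

Where does the step lead? The step has a reaction energy in electronic energy between the minima at the two ends of the path at ωB97M-V/def2-TZVP//B3LYP-D3(BJ)/def2-SVP in the gas phase that comes to 15.8 kcal/mol. It also has a reaction energy in electronic energy between the minima at the two ends of the path at B3LYP-D3(BJ)/def2-SVP in the gas phase that comes to 13.0 kcal/mol. It further has a reaction energy in electronic energy between the separate, relaxed molecules of the two sides at ωB97M-V/def2-TZVP//B3LYP-D3(BJ)/def2-SVP in the gas phase that comes to 19.8 kcal/mol. The blind forecast of -14.0 kcal/mol for the reaction energy in electronic energy between the separate, relaxed molecules of the two sides at ωB97M-V/def2-TZVP//B3LYP-D3(BJ)/def2-SVP in the gas phase came out 33.8 kcal/mol too low.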